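The question is how high the barrier of the step `O=[C:2]1[CH:7]=[CH:6][C@:4]1(F)C1OCCO1>>O=[C:2]=[CH:7]/[CH:6]=[C:4](/F)C1OCCO1` stands, what distance C2-C4 reaches at the saddle point, and where along the path that saddle point lies.

The forecaster could see the two structures, the bonds that change, the level and the medium, and it could see no number of the calculation. The structures themselves already say a good deal. The reactant on the left is a four-membered ring with a carbonyl group and one ring double bond, and one of its ring carbons bears a fluorine and a dioxolane ring. By the labels, C2 carries the carbonyl oxygen and is bonded to C7 and C4. C7 and C6 share the ring double bond, and C4 carries both substituents. On the right the ring is gone: C2 is the central carbon of a ketene, doubly bonded to its oxygen and to C7, and a chain runs on through C6 to C4. As drawn, the fluorine on C4 stands trans to C7 and the dioxolane ring cis to it. C2-C4 breaks, C2-C7 rises to a double bond, C6-C4 rises to a double bond, and C7-C6 drops to a single bond.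

As drawn, from left to right, this step is an electrocyclic ring opening of a cyclobutenone to a vinylketene.

The forecaster reasoned that the groups on C4 would turn in a conrotatory twist, with the fluorine moving outward and the acetal ring moving inward. It argued that the fluorine would prefer the outward position, and that this preference would be strong enough to push the acetal ring inward. From there the fluorine should donate into the developing orbital at C4, which should lower the barrier a little. The forecaster expected the inward acetal ring to cancel part of that gain, and it thought the barrier would stay near that of a plainly substituted ring. For the geometry, the forecaster expected the breaking bond to be stretched beyond a normal single bond at the saddle point. It expected the new double bond at C6-C4 and the ketene to be only partly developed there. The forecaster reasoned that bond breaking, rotation and the redistribution of the pi electrons would all be about midway, and it concluded that the transition state should be central.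

Now the calculation. The level is B3LYP-D3(BJ)/def2-SVP in the gas phase and the energies are given in free energy (harmonic, 1 M), unless something else is named; a barrier is counted from the reactant at its lowest located minimum.

The path runs in one stage, through a saddle point with a single imaginary frequency of 511i cm-1. The step as drawn carries a -7.2 kcal/mol reaction energy in free energy (harmonic, 1 M) between the separate, relaxed molecules of the two sides at B3LYP-D3(BJ)/def2-SVP in the gas phase.

The surroundings are the next question. Going from the gas phase to the SMD (solvation model based on density) continuum model of toluene at B3LYP-D3(BJ)/def2-SVP, in electronic energy, moves the barrier, counted from the reactant at its lowest located minimum, by 0.7 kcal/mol, which counts as about the same. Going from the gas phase to the SMD (solvation model based on density) continuum model of acetonitrile at B3LYP-D3(BJ)/def2-SVP, in electronic energy, moves the barrier, counted from the reactant at its lowest located minimum, by 1.0 kcal/mol, which counts as about the same.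

Other functionals come next, on the same structures. One of them puts the climb at a barrier of 25.3 kcal/mol in free energy (harmonic, 1 M) above the reactant at its lowest located minimum at M06-2X/def2-TZVP//B3LYP-D3(BJ)/def2-SVP in the gas phase. Another gives a barrier of 23.8 kcal/mol in free energy (harmonic, 1 M) above the reactant at its lowest located minimum at PBE0-D3(BJ)/def2-TZVP//B3LYP-D3(BJ)/def2-SVP in the gas phase. A further one gives a barrier of 27.4 kcal/mol in free energy (harmonic, 1 M) above the reactant at its lowest located minimum at ωB97X-D/def2-SVP//B3LYP-D3(BJ)/def2-SVP in the gas phase.

The reference climb is a barrier of 22.2 kcal/mol in free energy (harmonic, 1 M) above the reactant at its lowest located minimum at B3LYP-D3(BJ)/def2-SVP in the gas phase. The blind forecast of 27.0 kcal/mol for the barrier in free energy (harmonic, 1 M) above the reactant at its lowest located minimum at B3LYP-D3(BJ)/def2-SVP in the gas phase was 4.8 kcal/mol too high.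

The geometry of the saddle point is the second part of the answer. The computed path starts from a C2-C4 distance of 1.58 Å at the reactant end of the path and arrives at a C2-C4 distance of 2.15 Å at the transition state. The forecast of 2.12 Å for C2-C4 was 0.03 Å too short, which counts as a hit.

For the electronic side of the same structure, charges are IAO charges and bond orders are Wiberg bond orders in the IAO basis. The optimised saddle point has a C2-C4 bond order of 0.36 at the transition state. Beside it stand a C2-C7 bond order of 1.34, a C6-C4 bond order of 1.34 and a C7-C6 bond order of 1.41. The carbon that keeps the oxygen has a charge of 0.36 e on C2 at the reactant end of the path and a charge of 0.40 e on C2 at the transition state. The carbon that keeps the fluorine has a charge of 0.24 e on C4 at the reactant end of the path and a charge of 0.16 e on C4 at the transition state. C2-C4 has made 64% of its change in bond order.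

As to where the saddle point lies on the path, the blind forecast that the transition state would be central does not hold: the saddle point is late.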